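Student: How high is the barrier when `C/C(=N\N)C(=O)NO` folds up into `CC1(NO)C(=O)N1N`, and what does the transition state look like?

Let us begin with what a forecaster had in hand who was asked this same question blind. It saw the two drawn structures, the list of bonds that change, and the method to be used. It saw no energy, no distance and no bond order. With labels on the reacting atoms the step is `C/[C:2](=[N:8]\N)[C:3](=O)[NH:6]O>>C[C:2]1([NH:6]O)[N:8](N)[C:3]1=O`.

Read the drawing yourself. In the open chain, C2 carries a methyl group and is double-bonded to N8, which bears an amino group. C2 is also joined to the carbonyl carbon C3, and C3 holds N6, the nitrogen with the hydroxyl group. In the product C2, N8 and C3 make a three-membered ring. For that, C3-N8 forms. N6 changes its seat: N6-C3 breaks and N6-C2 forms. C2-N8 drops to a single bond.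

Now the forecast. The forecaster reasoned that the open chain gives up the conjugation of its double bonds and the delocalisation of the N6 lone pair into the carbonyl group. It expected the small ring of the product to be a poor return for that loss. The forecaster concluded that the transition state would therefore lie late. For the barrier, the forecaster argued that shifting a nitrogen from one carbon to its neighbour while a small ring closes should demand severe angular distortion at C2 and C3, and that the cost should exceed that of an ordinary addition. On the distances, it expected the ring-closing contact of C3 with N8 to be the tighter of the two new bonds. The bond by which N6 arrives at C2 should, it thought, still be the longer one.

Then the calculation. A word on conventions comes before any energy: the level is ωB97M-V/def2-TZVP//B3LYP-D3(BJ)/def2-SVP in the gas phase and the energies are given in electronic energy, unless something else is named; a barrier is counted from the minimum at the reactant end of the path. For this step the computed path has a barrier in electronic energy above the minimum at the reactant end of the path at ωB97M-V/def2-TZVP//B3LYP-D3(BJ)/def2-SVP in the gas phase that comes to 87.4 kcal/mol. Set against that value, the blind forecast of 65.0 kcal/mol for the barrier in electronic energy above the minimum at the reactant end of the path at ωB97M-V/def2-TZVP//B3LYP-D3(BJ)/def2-SVP in the gas phase lies 22.4 kcal/mol under the calculated value.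

Next, the geometry at the top of the path, where the reacting atoms form a ring of four atoms. The migrating nitrogen is the natural place to start. The optimised saddle point shows an N6-C2 distance of 1.59 Å at the transition state, and at the other end of the path the finished bond appears as an N6-C2 distance of 1.44 Å at the product end of the path. The blind forecast of 1.95 Å for N6-C2 at the transition state is 0.36 Å longer than the calculated value.

The ring closure is the second new bond. Here the saddle point has a C3-N8 distance of 1.91 Å, to be read beside a C3-N8 distance of 1.35 Å at the product end of the path. For this contact, the blind forecast of 1.75 Å for C3-N8 at the transition state is 0.16 Å shorter than the calculated value. The guess that C3-N8 would be the tighter of the new bonds does not hold: at the saddle point N6-C2 is the shorter.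

The bond that N6 leaves has an N6-C3 distance of 1.36 Å at the reactant end of the path and an N6-C3 distance of 1.58 Å at the transition state.

Distances say where the atoms are; bond orders say how much bonding has changed. For these, the charges are IAO charges and the bond orders are of Wiberg's kind, in the IAO basis, at B3LYP-D3(BJ)/def2-SVP. At the saddle point the calculation finds N6-C2 with a bond order of 0.75 at the transition state and C3-N8 with a bond order of 0.40. Expressed as progress, N6-C2 has covered 74% of the way to its product bond order, while C3-N8 has covered 35% of the way to its product bond order. For the departing bond, N6-C3 has covered 46% of the way to its product bond order. The former double bond appears as C2-N8 with a bond order of 1.11.

That leaves your question about the look of the transition state as a whole. Over the set of bonds, the three forming and breaking bonds have made 52% of their change in bond order on average. On its place along the path, the blind forecast that the transition state would be late does not hold: the saddle point is central.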